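The bonds at issue are those of `c1nc(nn1C)C[N:1](Cc1nn(cn1)C)C(C)C.C[CH2:4][Br:6]>>Cn1nc(C[N+:1]([CH2:4]C)(C(C)C)Cc2nn(cn2)C)nc1.[Br-:6]`: N1-C4 forms and C4-Br6 breaks. In the substrate, N1 carries an isopropyl group and two methylene arms, and each arm ends in an identical ring. Each of these rings has five atoms, three of them nitrogen, and one of those nitrogens bears a methyl group. In the product, N1 bears four carbon substituents and a formal positive charge, and Br6 stands apart as bromide.

In kind, the step is a halide displacement at carbon by a tertiary amine.

How high is the barrier of this step, and how does the number change with the kind of energy and with the place from which it is counted? All the values below describe one and the same saddle point. To fix the terms, gas-phase electronic energy is meant, counted from the separated molecules, unless noted. Both energies and geometries come from OrbMol v2, a neural network potential. In the bare electronic energy, the step has a barrier of 17.3 kcal/mol, in electronic energy, above the isolated molecules. The barrier comes from a single starting conformer.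

The next kind of energy available for this step is the free energy. The treatment of low modes after Grimme gives each vibration an entropy between that of a harmonic oscillator and that of a free rotor, nearer the rotor the softer the vibration, while zero-point energy and enthalpy stay harmonic. With that treatment, the step has a barrier of 33.8 kcal/mol, in free energy (low modes after Grimme, 298 K, 1 atm), above the separate molecules. Free energy instead of electronic energy raises the barrier measured from the separate molecules by 16.5 kcal/mol.

From where is the barrier counted? The substrate and the bromoethane also form an associated pair, and that minimum offers a reference of its own. Read in this way, the step has a barrier of 27.5 kcal/mol, in electronic energy, above the complex of both partners. The electronic barrier is 10.2 kcal/mol higher from the two partners' complex than from the isolated molecules. The free energy has its counterpart, with a barrier of 30.1 kcal/mol, in free energy, above the complex of both partners. The potential imitates ωB97M-V/def2-TZVPD.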